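Which bonds have to be made and broken in `C[C:2](=O)[O:6]/[C:5](C)=[C:4](/[N+](=O)[O-])[C:7](C(F)(F)F)=[O:8]>>C[C:2](=O)[O:8]/[C:7](C(F)(F)F)=[C:4](/[N+](=O)[O-])[C:5](C)=[O:6]`? O8-C2 forms, and O6-C2 breaks. As drawn, from left to right, this step is a 1,5-shift of an acyl group between the two oxygens of an enol ester of a 1,3-dicarbonyl compound.

What do you have on the left? Start at C4, a carbon that carries a nitro group and is joined to two further carbons, C5 and C7. The nitro group is drawn with a positive nitrogen and a negative oxygen, on both sides of the arrow. C5 bears a methyl group, stands in a double bond to C4 and holds O6. O6 is the ester oxygen, and it carries the acetyl group through that group's carbonyl carbon, C2. C7 bears a trifluoromethyl group and stands in a double bond to O8, which makes C7 a ketone carbon. Now walk the chain from one oxygen to the other: O6, C5, C4, C7, O8. That is five atoms, and C2 stands on one end of the chain on the left and on the other end on the right.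

What has to happen along the chain? C5-O6 rises to a double bond, and C4-C5 drops to a single bond. C7-C4 rises to a double bond, and O8-C7 drops to a single bond. The methyl group and the carbonyl oxygen of the acetyl group carry no labels, and none of their bonds changes.

What is new on the right? O8 is now the ester oxygen, so C7 bears it along with the trifluoromethyl group, and C5 is now the ketone carbon, with its methyl group and O6. C4 keeps its nitro group.

Counted from the reactant at its lowest located minimum: electronic energies, gas phase, geometries from B3LYP-D3(BJ)/def2-SVP throughout. From M06-2X/def2-TZVP to ωB97M-V/def2-TZVP this step's barrier goes from 17.0 kcal/mol to 14.9 kcal/mol: by -2.1 kcal/mol. For that change the class's median is -2.1 kcal/mol over 160 steps computed alike; eight of ten lie between -2.6 kcal/mol and -1.7 kcal/mol; this step lies inside that span. Add the class's median to a barrier at M06-2X/def2-TZVP: in eight of ten or more of these steps the sum lay within 0.5 kcal/mol of the barrier at ωB97M-V/def2-TZVP; on a next step of the class allow for as much. Tried on this step: 14.9 kcal/mol expected, 14.9 kcal/mol found at ωB97M-V/def2-TZVP: off by 0.0 kcal/mol, inside the allowance.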